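`[H]/N=C\[NH:6][C:1](=O)[CH3:5]>>[CH4:5].[H]/N=C\[N:6]=[C:1]=O`: C5-H6 forms, N6-H6 and C5-C1 break, N6-C1 rises to a double bond. Sorted by what happens to the bonds, this step stands with steps that start from one molecule, from two public data sets, recomputed at one level, in which likewise a carbon-hydrogen bond forms, a carbon-carbon bond breaks, a hydrogen-nitrogen bond breaks and a carbon-nitrogen single bond becomes a double bond. The sorting looks at the changing bonds and at which of them share an atom, at nothing beyond in the molecule; the members hold up to 9 non-hydrogen atoms. Starting material: one open-chain molecule, an acetamide whose nitrogen N6 carries an iminomethyl group. N6 bears three things: H6, the carbonyl carbon C1 and the imine carbon. That imine carbon bears one hydrogen and is double bonded to a nitrogen with a hydrogen of its own. C1 bears its carbonyl oxygen, N6 and the methyl carbon C5, and C5 bears three hydrogens. At the saddle point C5, H6, N6 and C1 make up a ring of four atoms. The products are two molecules: methane, with H6 as the fourth hydrogen on C5, and an isocyanate, in which C1 now bears only N6 and its oxygen, each by a double bond, and N6 bears only C1 and the imine carbon. Measured from the minimum at the reactant end of the path, the two barriers share one level, B3LYP-D3(BJ)/def2-SVP in the gas phase, which also gave geometries and harmonic frequencies; in this class one molecule passes through the saddle point. At absolute zero the vibrations still hold energy, the zero-point energy; its change up to the saddle point corrects the electronic barrier. -5.7 kcal/mol: that is the correction of this step, whose barrier is 83.2 kcal/mol in electronic energy and 77.5 kcal/mol with zero-point energy. Counted over 163 of the class's steps, the correction has a median of -5.1 kcal/mol; the middle four fifths reach from -6.6 kcal/mol to -3.5 kcal/mol; the step told here lies inside that range. On a further step of the class take 5.1 kcal/mol off the electronic barrier and keep a margin of 1.6 kcal/mol: that held in at least four of five counted steps. Tried on this step: 83.2 kcal/mol with 5.1 kcal/mol taken off comes to 78.1 kcal/mol; the calculation gives 77.5 kcal/mol: 0.6 kcal/mol off, inside the margin.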